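`O=[c:9]1[o:7][c:6](-c2ccc(-c3cc(F)cc(F)c3)o2)[n:4][s:8]1`

On the drawing, C6 carries a furan ring, and that furan in turn carries a difluorophenyl group. Both fluorines sit on the phenyl ring, several bonds away from C6. The central ring has five members. C6 is joined to N4 and O7, N4 is joined to S8, and both S8 and O7 are joined to C9, which also bears the carbonyl oxygen.

The step as drawn is `O=[c:9]1[o:7][c:6](-c2ccc(-c3cc(F)cc(F)c3)o2)[n:4][s:8]1>>O=[C:9]=[O:7].Fc1cc(F)cc(-c2ccc([C:6]#[N+:4][S-:8])o2)c1`.

The step drawn here, read from left to right, is a loss of carbon dioxide from a 1,3,4-oxathiazol-2-one to a nitrile sulfide.

Two ring bonds break, C6-O7 and S8-C9. C9 leaves with O7 and the carbonyl oxygen as carbon dioxide. The fragment that keeps the furan ends with C6 triply bonded to N4 and with S8 at the tip.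

The forecaster reasoned that S8-C9 was the longer and weaker of the two bonds. It thought the sulfur lone pairs well placed to support a partly cleaved sulfide. The forecaster judged C6-O7 to be the shorter and stronger bond. It expected S8-C9 to stretch first and C6-O7 to lag, in one passage over a single transition state. The forecaster assumed the reaction to be uphill but not steeply, and it expected the transition state to sit near the middle of the path. It guessed a figure for the barrier as well.

For the numbers that come next, unless something else is named, an energy here is an electronic energy at B3LYP-D3(BJ)/def2-SVP in the gas phase, and a barrier is counted from the minimum at the reactant end of the path. By bond order is meant the Wiberg bond order in the IAO basis. In the calculation, the bonds to watch are C6-O7 and S8-C9: 1% into the stretch of the path in which the bonds change, the electronic energy at B3LYP-D3(BJ)/def2-SVP in the gas phase stands at 6.0 kcal/mol above the minimum at the reactant end of the path; C6-O7 is 1.44 Å long (bond order 0.97), S8-C9 is 1.86 Å long (0.97).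

Where does the transition state lie? The transition state lies at 50% of the stretch of the path in which the bonds change. For C6-O7 and S8-C9 at this spot, 50% into the stretch of the path in which the bonds change, the electronic energy at B3LYP-D3(BJ)/def2-SVP in the gas phase stands at 35.4 kcal/mol above the minimum at the reactant end of the path; C6-O7 is 2.02 Å long (bond order 0.28), S8-C9 is 2.23 Å long (0.50).

The calculation gives a barrier of 35.4 kcal/mol in electronic energy above the minimum at the reactant end of the path at B3LYP-D3(BJ)/def2-SVP in the gas phase. Beside it stands a barrier of 43.9 kcal/mol in electronic energy above the minimum at the reactant end of the path at ωB97M-V/def2-TZVP//B3LYP-D3(BJ)/def2-SVP in the gas phase. The blind forecast of 33.0 kcal/mol for the barrier in electronic energy above the minimum at the reactant end of the path at B3LYP-D3(BJ)/def2-SVP in the gas phase was 2.4 kcal/mol too low.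

Do C6-O7 and S8-C9 change together or one after the other? C6-O7 is half changed at 35% of the stretch of the path in which the bonds change, and S8-C9 is half changed at 49% of that stretch. At the transition state, S8-C9 is less advanced than C6-O7. On the sequence, the blind forecast that S8-C9 would change before C6-O7 along the path has the numbers leaning against it: they put C6-O7 ahead, though not by enough on every measure for a firm call. As to where the top of the climb sits, the forecast that the transition state would be central does not hold: judged by how far the bond changes have come, the transition state is late. The forecast that the path would run in one stage holds: the path has a single stage.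

At 50% of the stretch of the path in which the bonds change the path is not yet at its end: the energy there lies 27.7 kcal/mol above the minimum at the product end of the path. The step as a whole shows a reaction energy of 7.7 kcal/mol in electronic energy between the minima at the two ends of the path at B3LYP-D3(BJ)/def2-SVP in the gas phase. B3LYP-D3(BJ)/def2-SVP puts this step's reaction energy too low: on the same geometries ωB97M-V/def2-TZVP gives +18.0 kcal/mol.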